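Which bonds change in this step, `C[S:2][O:1][C:8]1([C:5]#[C:6]C2CC2)CCC1>>C[S@@:2](=[O:1])[C:6](C1CC1)=[C:5]=[C:8]1CCC1`, and how high does the path climb?

Start with what sits on the reacting atoms. C8 belongs to a four-membered carbon ring and carries both O1 and the alkyne carbon C5. O1 is bonded to S2, and S2 carries a methyl group. C6, the other alkyne carbon, carries a cyclopropyl group. Comparing the two sides as drawn, C6-S2 forms and C8-O1 breaks. C5-C8 rises to a double bond, and O1-S2 rises to a double bond as well, while C5-C6 drops from a triple to a double bond.

As drawn, from left to right, this step is a [2,3]-sigmatropic rearrangement of a propargylic sulfenate to an allenyl sulfoxide.

Before any number, consider a blind forecast made from the structures alone. The forecaster reasoned that S2, O1, C8, C5 and C6 would close a ring of five atoms and that the two bond changes would be coupled through it, so the path should run in one stage. The forecaster judged that the tertiary carbon-oxygen bond at C8 would be weak and that an exocyclic double bond on the four-membered ring would add some cost to the barrier. The forecaster expected the step to release energy and a loose cyclic transition state, so that transition state should come early. It expected C8-O1 to loosen before C6-S2 would tighten.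

Now to the calculation. Throughout, unless something else is named, an energy here is an electronic energy at B3LYP-D3(BJ)/def2-SVP in the gas phase and a barrier is counted from the minimum at the reactant end of the path. By bond order is meant the Wiberg bond order in the IAO basis, by charge the IAO charge.

Keep your eye on S2 and C6, and on C8 and O1. In the calculation, 2% of the way along the stretch of the path in which the bonds change, the electronic energy at B3LYP-D3(BJ)/def2-SVP in the gas phase lies 9.8 kcal/mol above the minimum at the reactant end of the path; C6-S2 measures 2.86 Å (bond order 0.03), C8-O1 measures 1.48 Å (0.87).

Where does the transition state lie? The transition state lies at 49% of the stretch of the path in which the bonds change.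

The calculation gives a barrier of 24.8 kcal/mol in electronic energy above the minimum at the reactant end of the path at ωB97M-V/def2-TZVP//B3LYP-D3(BJ)/def2-SVP in the gas phase. The path itself has a barrier of 22.6 kcal/mol in electronic energy above the minimum at the reactant end of the path at B3LYP-D3(BJ)/def2-SVP in the gas phase. The blind forecast of 21.0 kcal/mol for the barrier in electronic energy above the minimum at the reactant end of the path at B3LYP-D3(BJ)/def2-SVP in the gas phase lies 1.6 kcal/mol under the calculated value and counts as a hit.

On the position of the saddle point, the blind forecast that the transition state would be early does not hold: the two forming and breaking bonds have made 53% of their change in bond order at the transition state, on average: by that measure (under 40% early, over 60% late) it is central; where it lies on the way, in per cent of the stretch, is another measure.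

Do C6-S2 and C8-O1 change together or one after the other? C8-O1 reaches half of its change at 43% of the stretch of the path in which the bonds change, and C6-S2 reaches half of its change at 51% of that stretch. The blind forecast that C8-O1 would change before C6-S2 along the path has the numbers leaning its way: they put C8-O1 ahead, though not by enough on every measure for a firm call.

As for the shape of the whole path, the forecast that the path would run in one stage holds: the path has a single stage.

Further on, look again at S2 with C6 and at C8 with O1. Here, 74% of the way along the stretch of the path in which the bonds change, the electronic energy at B3LYP-D3(BJ)/def2-SVP in the gas phase lies 18.2 kcal/mol above the minimum at the reactant end of the path; C6-S2 measures 2.05 Å (bond order 0.63), C8-O1 measures 2.33 Å (0.14).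

The path goes on beyond the point at 74% of that stretch: the energy there is still 7.9 kcal/mol above the minimum at the product end of the path. Overall, the step comes with a reaction energy of 10.3 kcal/mol in electronic energy between the minima at the two ends of the path at B3LYP-D3(BJ)/def2-SVP in the gas phase. At this level, the blind forecast that the step would release energy does not hold. A basis as small as def2-SVP describes oxidised sulfur poorly. This step's reaction energy is better taken from ωB97M-V/def2-TZVP, which on the same geometries gives +2.4 kcal/mol. By experiment this kind of rearrangement runs downhill, even where a calculation makes it uphill: in solution, propargylic sulfenates as a rule turn wholly into the allenyl sulfoxides.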